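Question: for the step below, what barrier and what reaction energy does each of three levels give, and how far does each barrier lie from the value at the level of the geometry?

On the left of the drawn reaction, `CC(=O)N(C)[CH2:7][CH2:4][Se@@:6](C)=[O:3]>>CC(=O)N(C)[CH:7]=[CH2:4].C[Se:6][OH:3]`, Se6 carries a methyl group and the doubly bonded O3, and its third bond goes to C4. C4 is a methylene carbon joined to C7. C7 bears the amide nitrogen, which also holds a methyl group and an acetyl group, and of the two hydrogens on C7 the one that moves is called H7. The atoms O3, Se6, C4, C7 and H7 therefore form a connected chain. On the right, C7 and C4 stand in a carbon-carbon double bond on the amide nitrogen, and a second molecule holds the methyl group on Se6, with Se6 bonded to O3 and O3 bonded to the former H7. Reading the two sides against each other, H7-O3 forms, H7-C7 breaks and C4-Se6 breaks, and C7-C4 rises to a double bond while Se6-O3 drops to a single bond. The step drawn here, read from left to right, is a selenoxide syn elimination.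

The saddle point and the minima on both sides were optimised at B3LYP-D3(BJ)/def2-SVP; M06-2X/def2-TZVP and PBE0-D3(BJ)/def2-TZVP enter as single points on those geometries. How high does the saddle point lie? Where do the products stand against the reactant? How far do the barriers differ from level to level?

What follows is electronic energy at B3LYP-D3(BJ)/def2-SVP in the gas phase wherever nothing else is named, with each barrier counted from the reactant at its lowest located minimum. The step has to pass a barrier in electronic energy above the reactant at its lowest located minimum at B3LYP-D3(BJ)/def2-SVP in the gas phase that comes to 18.0 kcal/mol. It ends with a -5.1 kcal/mol reaction energy in electronic energy between the separate, relaxed molecules of the two sides at B3LYP-D3(BJ)/def2-SVP in the gas phase.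

Now the single points, taking M06-2X/def2-TZVP next. With these energies the step has a barrier in electronic energy above the reactant at its lowest located minimum at M06-2X/def2-TZVP//B3LYP-D3(BJ)/def2-SVP in the gas phase that comes to 23.7 kcal/mol. For the overall step the calculation gives a -6.5 kcal/mol reaction energy in electronic energy between the separate, relaxed molecules of the two sides at M06-2X/def2-TZVP//B3LYP-D3(BJ)/def2-SVP in the gas phase. In electronic energy in the gas phase, the change from B3LYP-D3(BJ)/def2-SVP to M06-2X/def2-TZVP//B3LYP-D3(BJ)/def2-SVP raises the barrier, counted from the reactant at its lowest located minimum, by 5.7 kcal/mol.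

The remaining level is PBE0-D3(BJ)/def2-TZVP. Here the step has a barrier in electronic energy above the reactant at its lowest located minimum at PBE0-D3(BJ)/def2-TZVP//B3LYP-D3(BJ)/def2-SVP in the gas phase that comes to 22.0 kcal/mol. The overall step comes out with a -1.0 kcal/mol reaction energy in electronic energy between the separate, relaxed molecules of the two sides at PBE0-D3(BJ)/def2-TZVP//B3LYP-D3(BJ)/def2-SVP in the gas phase. In electronic energy in the gas phase, the change from B3LYP-D3(BJ)/def2-SVP to PBE0-D3(BJ)/def2-TZVP//B3LYP-D3(BJ)/def2-SVP raises the barrier, counted from the reactant at its lowest located minimum, by 4.0 kcal/mol.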